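Which bonds have to be made and broken, and between which atoms, can be read off the drawn reaction: `C1CC([C:3]#[N+:8][S-:9])C1.CS[CH:6]=[CH2:2]>>CS[C@@H:6]1[C:3](C2CCC2)=[N:8][S:9][CH2:2]1`. As drawn, from left to right, this step is a 1,3-dipolar cycloaddition of a nitrile sulfide to an alkene.

Two bonds have to be made, C3-C6 and S9-C2, and no bond breaks outright. C6-C2 drops to a single bond, and C3-N8, drawn as a triple bond on the left, stands as a double bond on the right.

One partner is `[S-:9][N+:8]#[C:3]C1CCC1`. Its reacting chain has three atoms and runs from C3 through N8 to S9. C3 is triply bonded to N8, N8 carries the formal positive charge, and S9, the end of the chain, carries the formal negative charge. C3 has one substituent. That substituent is a cyclobutyl group, a saturated ring of four carbons.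

The other partner is `[CH2:2]=[CH:6]SC`. Its carbon-carbon double bond is C6-C2. C6 bears one hydrogen and a methylthio group, attached through its sulfur, and C2 is the bare methylene end of the alkene, with two hydrogens. The two ends of the chain each meet one end of the alkene: C3 joins C6, the carbon with the sulfur group, and S9 joins C2, the methylene end.

The product is `CS[C@H:6]1[CH2:2][S:9][N:8]=[C:3]1C1CCC1`, which carries no formal charges and has a new five-membered ring of three carbons, one nitrogen and one sulfur. In it, C3 keeps the cyclobutyl group, C6 is a stereocentre drawn in one configuration and keeps its methylthio group outside the ring, and C2 is a methylene bonded to S9.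

Gas phase, electronic energies, barriers from the separated molecules; the geometries come from B3LYP-D3(BJ)/def2-SVP. Between B3LYP/def2-SVP and B3LYP-D3(BJ)/def2-SVP this step's barrier moves by -10.1 kcal/mol: from 15.1 kcal/mol to 5.0 kcal/mol. That move has a median of -9.6 kcal/mol in its class (453 steps computed alike) and runs from -11.5 kcal/mol to -7.5 kcal/mol in eight of ten: this step lies inside that span. What to allow for on a next step of this class computed alike: 2.1 kcal/mol around the barrier at B3LYP/def2-SVP with the class's median added, as in eight of ten or more of these steps. For this step too the sum came within the allowance: 5.5 kcal/mol, 0.5 kcal/mol from its barrier at B3LYP-D3(BJ)/def2-SVP.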